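What did the forecaster have in front of it, and what was withheld? It had the drawn reactant `C[O:1][C@@H:9](O)[CH:6]=[C:7](C)C`, the drawn product `C[O:1][C:7](C)(C)/[CH:6]=[CH:9]/O`, the bonds that change, and the question. It had no energy, no length and no bond order from any calculation.

What can anyone read off the drawings? O1 carries a methyl group and is bonded to C9, which also bears a hydroxyl group. C9 is joined to C6, and C6 to C7, which carries two methyl groups. C9-O1 breaks. C7-O1 forms. C7-C6 drops to a single bond, and C9-C6 rises to a double bond. The four reacting atoms O1, C9, C6 and C7 close a ring of four at the transition state.

How did the reasoning go on from there? The forecaster reasoned that positive charge building at C9 would be taken up by the hydroxyl oxygen. It reasoned that the two methyl groups would stabilise positive charge at C7. The forecaster pictured an allylic cation with a departing methoxide that would swing across and reattach at C7. It thought that such charge separation would be costly without a surrounding medium, but it expected the two stabilising groups to soften that cost. The forecaster expected both partial bonds to O1 to be stretched. It expected C7-O1 to be the longer of the two, since the tertiary carbon should resist close approach and the hydroxyl group should make C9 hold on for longer. The forecaster thought that product and reactant should be close in energy, so it expected a saddle point lying midway.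

What has to be known at the outset is the geometry of the saddle point. How long is the new bond there? The optimised structure has C7-O1 measuring 2.28 Å at the transition state, against C7-O1 measuring 1.43 Å at the product end of the path. On that distance, the blind forecast of 2.15 Å for C7-O1 at the transition state came out 0.13 Å too short, which counts as a hit. And the bond that is given up? It starts as C9-O1 measuring 1.42 Å at the reactant end of the path, and the saddle point shows C9-O1 measuring 2.25 Å at the transition state. The forecast of 2.05 Å for C9-O1 came out 0.20 Å too short.

Lengths alone leave open how much bonding remains, and for that a convention is needed: the charges are IAO charges and the bond orders are of Wiberg's kind, in the IAO basis, at B3LYP-D3(BJ)/def2-SVP. The calculation finds C7-O1 with a bond order of 0.28 at the transition state and C9-O1 with a bond order of 0.28. The carbon frame shows C7-C6 with a bond order of 1.45 and C9-C6 with a bond order of 1.38. How far along is each bond to O1? In terms of progress, C7-O1 has covered 28% of the way to its product bond order, while C9-O1 has covered 70% of the way to its product bond order. For the pair, on average the two forming and breaking bonds stand at 49% of their change in bond order. As to where the saddle point lies on the path, the blind forecast that the transition state would be central holds: the saddle point is central.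

Where does the charge sit? O1 goes from O1 with a charge of -0.40 e at the reactant end of the path to O1 with a charge of -0.61 e at the transition state. For the tertiary carbon the same analysis yields C7 with a charge of 0.04 e at the reactant end of the path and C7 with a charge of 0.19 e at the transition state. The carbon with the hydroxyl group appears as C9 with a charge of 0.29 e at the reactant end of the path and C9 with a charge of 0.21 e at the transition state.

What remains is the height of the climb, and an energy needs its terms stated: the level is ωB97M-V/def2-TZVP//B3LYP-D3(BJ)/def2-SVP in the gas phase and the energies are given in electronic energy, unless something else is named; a barrier is counted from the minimum at the reactant end of the path. Between the two ends the calculation gives a reaction energy in electronic energy between the minima at the two ends of the path at ωB97M-V/def2-TZVP//B3LYP-D3(BJ)/def2-SVP in the gas phase that comes to 4.6 kcal/mol. At this level the step is more uphill than the forecaster expected when it put product and reactant close in energy. The shift of the methoxy group faces a 62.3 kcal/mol barrier in electronic energy above the minimum at the reactant end of the path at ωB97M-V/def2-TZVP//B3LYP-D3(BJ)/def2-SVP in the gas phase. Here the blind forecast of 36.0 kcal/mol for the barrier in electronic energy above the minimum at the reactant end of the path at ωB97M-V/def2-TZVP//B3LYP-D3(BJ)/def2-SVP in the gas phase came out 26.3 kcal/mol too low.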